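Student: How do I read this step from its structures, and how far apart do its two reaction energies lie?

Tutor: Start with the groups at the reacting atoms in the drawing: `N#C[C:3]#[N+:6][O-:1].CC/[CH:2]=[CH:9]/C=O>>CC[C@@H:2]1[C:3](C#N)=[N:6][O:1][C@H:9]1C=O`.

As drawn, from left to right, this step is a 1,3-dipolar cycloaddition of a nitrile oxide to an alkene.

Two molecules stand on the left. The nitrile oxide is `N#C[C:3]#[N+:6][O-:1]`: C3 carries a cyano group and is triple-bonded to N6, which bears a formal plus charge, while O1 bears a formal minus charge. The alkene is `CC/[CH:2]=[CH:9]/C=O`, an aldehyde of five carbons whose double bond C2-C9 is drawn trans. C2 carries an ethyl group, and C9 carries the aldehyde group.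

One molecule stands on the right, `CC[C@@H:2]1[C:3](C#N)=[N:6][O:1][C@H:9]1C=O`, a ring of five atoms with no formal charges. Two bonds are new on this side. C3-C2 forms between the nitrile oxide carbon and the alkene carbon with the ethyl group. O1-C9 forms between the nitrile oxide oxygen and the alkene carbon with the aldehyde group. The drawing shows no bond that breaks outright. C2-C9 drops to a single bond, and C3-N6, a triple bond on the left, is a double bond in the ring. C2 and C9 are stereocentres in the product, each drawn with a defined configuration.

Geometries, harmonic frequencies and energies are all computed at B3LYP-D3(BJ)/def2-SVP in the gas phase; for both reaction energies the reactant side's energy is taken off the product side's: a difference between the separate, relaxed molecules of the two sides; throughout this class two molecules become one.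

A correction of +2.9 kcal/mol leads from this step's reaction energy of -36.7 kcal/mol in electronic energy to -33.8 kcal/mol with zero-point energy.

Every vibration keeps some energy even at absolute zero, its zero-point energy; two molecules end as one, so free motion has turned into further vibrations, and the product side holds more zero-point energy.

Leaving the class aside and counting all 22,029 computed steps in which two molecules become one, none larger than 28 non-hydrogen atoms, the corrections centre on a median of +4.5 kcal/mol, with four in five between +3.4 kcal/mol and +5.6 kcal/mol; without a class to go by, the estimate is the electronic reaction energy plus 4.5 kcal/mol, give or take 1.1 kcal/mol. That margin comes from the classes counted, most of them cycloadditions, and holds less often outside them.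

For the 1,539 steps counted in this class alone the correction has a median of +3.8 kcal/mol and spans +3.0 kcal/mol to +4.6 kcal/mol in four cases of five; the step told here stands under that range.

The reaction energy with zero-point energy of a further step of this class is estimated by its electronic reaction energy plus 3.8 kcal/mol, the margin being 0.8 kcal/mol, as far as that range reaches from the median; what the margin covers is the correction's spread, not the error of a reaction energy.

For this step the coarser estimate is -32.2 kcal/mol, the computed value -33.8 kcal/mol: 1.6 kcal/mol away, outside the coarser rule's margin of 1.1 kcal/mol.

The class's rule yields -36.7 kcal/mol plus 3.8 kcal/mol, that is -32.9 kcal/mol, and leaves 0.9 kcal/mol to the computed -33.8 kcal/mol: outside the class's margin of 0.8 kcal/mol; the nearer estimate is the class's. This step's electronic reaction energy is better taken from ωB97M-V/def2-TZVP, which on the same geometries gives -47.8 kcal/mol.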